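Let us start with what you can read straight off the drawing. The reactant is `CN(C)CC#N`, and with its labels it reads `C[N:1](CC#N)[CH3:2]`. N1 is a tertiary amine nitrogen. It carries a methyl group, a cyanomethyl group, and the methyl carbon C2, which holds H2. The cyano group sits on the methylene carbon and is not attached to C2. The product is `[CH2-:2][NH+:1](C)CC#N`: N1 now carries the former H2 and a formal positive charge, and C2 is a methylene carbon with a formal negative charge.

Which bonds change? Only two. C2-H2 breaks. N1-H2 forms. C2 and N1 are bonded to each other, so the hydrogen moves to the neighbouring atom, and the three reacting atoms make a ring of three atoms at the transition state.

What would you expect from the structures alone? A forecaster who saw nothing but the drawings reasoned that the negative carbon has no stabilising group of its own, since the cyano group sits on another carbon. It reasoned that the product should therefore lie high above the amine, and it expected the transition state to come late. The forecaster argued that C2-H2 would have to lengthen toward nitrogen before N1-H2 could reach bonding distance, so that the breaking bond should change earlier. It expected a single stage, since it pictured one hydrogen transfer with no intermediate. For the barrier the forecaster thought that the cost of the product and the tight three-atom bridge should both count.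

Now walk the path with me. Two conventions come with us. For the energies, barriers are counted from the minimum at the reactant end of the path; unless something else is named they are given in electronic energy, in the gas phase, at B3LYP-D3(BJ)/def2-SVP. For the bonds, bond orders are Wiberg bond orders in the IAO basis.

Look at where H2 stands between its two partners on the way up: 27% into the stretch of the path in which the bonds change, the electronic energy at B3LYP-D3(BJ)/def2-SVP in the gas phase stands at 67.2 kcal/mol above the minimum at the reactant end of the path; N1-H2 is 1.36 Å long (bond order 0.18), C2-H2 is 1.21 Å long (0.74). Keep your eye on the same two distances and go on toward the product end.

How high is the top? The calculation gives an 83.6 kcal/mol barrier in electronic energy above the minimum at the reactant end of the path at B3LYP-D3(BJ)/def2-SVP in the gas phase. On the same geometries the calculation also gives an 82.3 kcal/mol barrier in electronic energy above the minimum at the reactant end of the path at ωB97M-V/def2-TZVP//B3LYP-D3(BJ)/def2-SVP in the gas phase. On the height: the blind forecast of 68.0 kcal/mol for the barrier in electronic energy above the minimum at the reactant end of the path at B3LYP-D3(BJ)/def2-SVP in the gas phase came out 15.6 kcal/mol too low.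

Where on the path does the top lie? The calculation says that the transition state lies at 63% of the stretch of the path in which the bonds change. On its position: the blind forecast that the transition state would be late holds: judged by how far the bond changes have come, the transition state is late.

Now go beyond the top and look again at H2 and its two partners: 96% into the stretch of the path in which the bonds change, the electronic energy at B3LYP-D3(BJ)/def2-SVP in the gas phase stands at 77.8 kcal/mol above the minimum at the reactant end of the path; N1-H2 is 1.03 Å long (bond order 0.81), C2-H2 is 1.78 Å long (0.05).

Do the two bonds change one by one? In the calculation, C2-H2 is half changed at 48% of the stretch of the path in which the bonds change, and N1-H2 is half changed at 51% of that stretch. On the sequence: the blind forecast that C2-H2 would change before N1-H2 along the path stays open: the calculation does not settle it.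

And how many stages does the path have? On the shape: the forecast that the path would run in one stage holds: the path runs in one stage.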